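`Cl[B:3](Cl)[CH2:6]/[CH:2]=[CH:9]/Cc1ccccc1`

Two chlorine atoms sit on boron B3 in the reactant, `Cl[B:3](Cl)[CH2:6]/[CH:2]=[CH:9]/Cc1ccccc1`, and the third bond of B3 runs to the methylene carbon C6. Beside C6 stands C2, joined by a double bond to C9. That double bond is drawn trans, with C6 and the benzyl group on opposite sides of it. C9 carries the benzyl group and one hydrogen, and C2 carries one hydrogen. The product is the isomer `Cl[B:3](Cl)[C@H:9](Cc1ccccc1)[CH:2]=[CH2:6]`. The step drawn here, read from left to right, is a 1,3-borotropic shift of an allylboron compound. On the product side, the new bond is B3-C9, and B3-C6 is gone: boron passes from C6 to C9. In the carbon chain, C6-C2 rises to a double bond and C2-C9 drops to a single bond. C6 ends as a methylene end with two hydrogens, bonded to C2 alone among the heavy atoms. C9 has four different partners in the product: B3, C2, the methylene carbon of the benzyl group and one hydrogen. It is a stereocentre there, drawn as one of its two mirror forms. In each molecule, boron sits on a carbon directly bonded to one carbon of the double bond. By reaction energy is meant the difference between the reactant and the product, each at its lowest located minimum; the geometries come from B3LYP-D3(BJ)/def2-SVP and stay the same at both levels; the energies are electronic, in the gas phase. This step's reaction energy is 3.4 kcal/mol at B3LYP/def2-SVP and 1.9 kcal/mol at B3LYP-D3(BJ)/def2-SVP: the reaction energy shifts by -1.5 kcal/mol. Over 211 counted steps of this class, the median shift is -1.9 kcal/mol and eight of ten fall between -2.9 kcal/mol and -0.8 kcal/mol; among those counted, this step lies inside that span. On a further step of the class, the reaction energy at B3LYP-D3(BJ)/def2-SVP is estimated as the one at B3LYP/def2-SVP less 1.9 kcal/mol, give or take 1.1 kcal/mol, that span's farthest reach from its median; that margin is on the change of level alone. On this step: 3.4 kcal/mol less 1.9 kcal/mol gives 1.5 kcal/mol; the value computed at B3LYP-D3(BJ)/def2-SVP is 1.9 kcal/mol, a gap of 0.4 kcal/mol, inside the margin.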